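`[CH:2]#[N+:4][CH2-:7].CO/[CH:1]=[CH:3]/C=O`

Two bonds have to be made: C2-C3 forms and C7-C1 forms. The reaction is `[CH:2]#[N+:4][CH2-:7].CO/[CH:1]=[CH:3]/C=O>>CO[C@@H:1]1[CH2:7][N:4]=[CH:2][C@H:3]1C=O`. One partner, `[CH:2]#[N+:4][CH2-:7]`, is a chain of three heavy atoms in which N4 carries a formal positive charge and the methylene end C7 a formal negative charge; C2 is the other terminus, drawn with a triple bond to N4. The second partner, `CO/[CH:1]=[CH:3]/C=O`, is an alkene whose two carbons are differently substituted: C1 bears the methoxy group and C3 the aldehyde group. In the product `CO[C@@H:1]1[CH2:7][N:4]=[CH:2][C@H:3]1C=O` the termini C2 and C7 are each joined to one alkene carbon, so a five-membered ring closes that contains C1, C7, N4, C2 and C3. Inside this ring C3-C1 drops to a single bond. The bond between C2 and N4 is drawn double in the product, and the methoxy and aldehyde groups remain on neighbouring ring carbons. In the transition state the aldehyde carbonyl group lies s-cis to the reacting double bond C3-C1.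

The drawn structures leave several things open. Does the ring close in one stage, or does an intermediate with only one new bond lie on the way? Where along the bond changes does the energy reach its maximum, and how high is it? How long are the two new bonds at that point?

Some conventions come in front of the numbers. Throughout, by bond order is meant the Wiberg bond order in the IAO basis. For the energies, barriers are counted from the complex of the two partners; unless something else is named they are given in electronic energy, in the gas phase, at B3LYP-D3(BJ)/def2-SVP.

On the number of stages, the path has a single stage. Where does the transition state lie? In the calculation, the transition state lies at 31% of the stretch of the path in which the bonds change, and judged by how far the bond changes have come, the transition state is early. The two carbon-carbon contacts between the partners can be read side by side there: at 31% of the stretch of the path in which the bonds change the electronic energy at B3LYP-D3(BJ)/def2-SVP in the gas phase is 9.2 kcal/mol above the complex of the two partners, with C2-C3 at 2.51 Å (bond order 0.19), C7-C1 at 2.26 Å (0.33). The climb comes out as a barrier of 9.2 kcal/mol in electronic energy above the complex of the two partners at B3LYP-D3(BJ)/def2-SVP in the gas phase. A single-point energy on the same geometries yields a barrier of 10.3 kcal/mol in electronic energy above the complex of the two partners at ωB97M-V/def2-TZVP//B3LYP-D3(BJ)/def2-SVP in the gas phase.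

How does each new bond proceed beyond the saddle point? According to the computed bond orders, C7-C1 is half changed at 42% of the stretch of the path in which the bonds change, and C2-C3 is half changed at 58% of that stretch.

What remains is the product end of the path, where the ring is to be inspected again through the same two distances and the energy relative to the starting complex: at 98% of the stretch of the path in which the bonds change the electronic energy at B3LYP-D3(BJ)/def2-SVP in the gas phase is 44.4 kcal/mol below the complex of the two partners, with C2-C3 at 1.71 Å (bond order 0.87), C7-C1 at 1.59 Å (0.95).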